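Here is today's step on the board: `C[C:9](=O)[O:4]/[C:5](C)=[N:1]/c1cccnc1>>C[C:9](=O)[N:1](c1cccnc1)[C:5](C)=[O:4]`. On first sight the forecaster thought that the acetyl group on O4 would walk across to N1 within the one molecule.

As drawn, from left to right, this step is a Mumm rearrangement.

Read the structures with me. On the left, O4 is bonded to C5 and to C9, and C9 carries a methyl group and a carbonyl oxygen. C5 carries another methyl group and is double-bonded to N1, and N1 bears the pyridine ring. On the right, N1 holds C5, C9 and the ring, while O4 is a carbonyl oxygen on C5. So N1-C9 forms, O4-C9 breaks, C5-O4 rises to a double bond and C5-N1 drops to a single bond.

What would you make of that with only the drawing in hand? The forecaster reasoned that the partial bonds would close a ring through N1, C5, O4 and C9 at the transition state. The forecaster judged that this ring would cost energy and that the barrier would carry that cost. It expected the pyridine ring to dampen the nitrogen slightly as a nucleophile and the methyl groups to matter little. The forecaster argued that an amide-type carbon-nitrogen bond replacing an ester-type carbon-oxygen bond would make the step favourable. For the geometry, the forecaster expected both partial bonds to be long and fairly balanced, with N1-C9 the longer of the two. It reasoned that the nitrogen would arrive while the oxygen was still attached. The forecaster concluded that this geometry would lie roughly midway between reactant and product, a central transition state.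

Now to the calculation. First, the footing for every energy that comes: unless something else is named, an energy here is an electronic energy at PBE0-D3(BJ)/def2-TZVP on geometries from B3LYP-D3(BJ)/def2-SVP in the gas phase, and a barrier is counted from the minimum at the reactant end of the path. The transition state is a true saddle point, with a single imaginary frequency of 335i cm-1. How high is the climb? The calculation gives a 16.0 kcal/mol barrier in electronic energy above the minimum at the reactant end of the path at PBE0-D3(BJ)/def2-TZVP//B3LYP-D3(BJ)/def2-SVP in the gas phase. The blind forecast of 25.0 kcal/mol for the barrier in electronic energy above the minimum at the reactant end of the path at PBE0-D3(BJ)/def2-TZVP//B3LYP-D3(BJ)/def2-SVP in the gas phase lies 9.0 kcal/mol over the calculated value. For the step as a whole there is a reaction energy in electronic energy between the minima at the two ends of the path at PBE0-D3(BJ)/def2-TZVP//B3LYP-D3(BJ)/def2-SVP in the gas phase that comes to -13.2 kcal/mol.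

What about the two bonds at the heart of the step? Take the bond that breaks. The reactant has O4-C9 at 1.40 Å at the reactant end of the path, and the optimised saddle point has O4-C9 at 1.79 Å at the transition state. The forecast of 1.85 Å for O4-C9 is 0.06 Å longer than the calculated value and counts as a hit. Turn now to the bond that forms. The same structure shows N1-C9 at 1.91 Å. The forecast of 1.95 Å for N1-C9 is 0.04 Å longer than the calculated value and counts as a hit. The path ends with N1-C9 at 1.43 Å at the product end of the path. And what does the motion through the saddle look like? Of the stretching of the two forming and breaking bonds in the imaginary mode, O4-C9 makes up 61%.

You need one definition now: by bond order is meant the Wiberg bond order in the IAO basis, by charge the IAO charge, at B3LYP-D3(BJ)/def2-SVP. Where does the charge go on the way up? O4 starts with -0.32 e on O4 at the reactant end of the path and reaches -0.43 e on O4 at the transition state. N1 starts with -0.32 e on N1 at the reactant end of the path and reaches -0.28 e on N1 at the transition state.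

How far have the bonds come? The saddle point carries an N1-C9 bond order of 0.41 and an O4-C9 bond order of 0.45. Around C5 you see a C5-O4 bond order of 1.34 and a C5-N1 bond order of 1.48. N1-C9 has made 38% of its change in bond order, and O4-C9 has made 53% of its change in bond order. The two forming and breaking bonds have made 46% of their change in bond order on average, and the calculation adds a synchronicity of 0.84 at the transition state. As to where the saddle point sits on the path, the blind forecast that the transition state would be central holds: the transition state is central.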